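`O=[C:8]=[CH:5]F.CC(C)[CH:1]=[O:3]>>CC(C)[C@H:1]1[C@H:5](F)[C:8](=O)[O:3]1`

`CC[CH:5]=[C:8]=O.CC(C)[CH:1]=[O:3]>>CC[C@H:5]1[C:8](=O)[O:3][C@@H:1]1C(C)C`

Each of the two reactions drawn here, read from left to right, is a [2+2] cycloaddition of a ketene with a carbonyl compound to a beta-lactone.

Both the fluoro member and the ethyl member use the same aldehyde, isobutyraldehyde: its carbonyl carbon C1 carries an isopropyl group and one hydrogen, and its carbonyl oxygen is O3. The other partner in each case is a ketene. C8 is the central carbon, double-bonded to its own oxygen and to C5, and C5 is the end carbon, carrying one hydrogen and one further group. In both reactions, C5-C1 forms between the ketene's end carbon and the aldehyde carbon, and C8-O3 forms between the ketene's central carbon and the aldehyde oxygen. C5-C8 drops to a single bond, and C1-O3 drops to a single bond. The one group that is changed stands on C5: a fluorine atom in the fluoro member, an ethyl group in the ethyl member. It sits directly on a reacting atom, one end of the new C5-C1 bond. Each product is a beta-lactone, a four-membered ring of three carbons and one oxygen. In that ring C8 keeps its outer oxygen as a carbonyl group, C1 holds the isopropyl group, and C5 holds the fluorine or the ethyl group.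

One set of geometries, from the gas phase, serves both media; all barriers here are electronic energies from one level, B3LYP-D3(BJ)/def2-SVP; no lower barrier is named where the two lie within 1.0 kcal/mol; a barrier means, for both members, the height above the separated molecules.

In the gas phase the barrier is 8.0 kcal/mol for the fluoro member and 19.1 kcal/mol for the ethyl member: the fluoro member has the lower one, by 11.1 kcal/mol.

In a conductor-like polarizable continuum model of acetonitrile, the fluoro member has a barrier of 7.7 kcal/mol and the ethyl member one of 19.0 kcal/mol; the fluoro member's is the lower by 11.3 kcal/mol.

Set against the gas phase, the conductor-like model of acetonitrile moves the fluoro member's barrier by -0.3 kcal/mol and the ethyl member's by -0.1 kcal/mol: the gap (the ethyl member's barrier less the fluoro member's) goes from +11.1 kcal/mol to +11.3 kcal/mol and so moves by 0.2 kcal/mol.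

Across 455 counted pairs of 355 reactions in this class, a gap moves by 0.7 kcal/mol in the median where a barrier moves by 0.9 kcal/mol (sizes alone), and by 1.5 kcal/mol or less in eight pairs of ten; where the gap is called in the gas phase, in 332 pairs, the order holds in the conductor-like model of acetonitrile in 306, turns in 5 and is too close to call in 21; this pair is one of those counted.

Turning to a further pair of the class, carry the gap over from the gas phase to the conductor-like model of acetonitrile unchanged and allow 1.5 kcal/mol, which covers eight cases of ten; the barriers themselves move somewhat further: 0.9 kcal/mol in the median against 0.7 kcal/mol, less than twice as far; what is counted is how the change of medium carries through a pair, not the error of the continuum model.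

Here the gap moves by 0.2 kcal/mol and so lies within the 1.5 kcal/mol that eight of ten keep; the fluoro member has the lower barrier in the gas phase and in the conductor-like model of acetonitrile alike: the order holds.

How often such an estimate holds was counted on some computed cases of the class; for further cases it may hold less often.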